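`CC(C)/[CH:9]=[S+:5]/[O-:4].CS(=O)(=O)[C:2](C)=[CH2:8]>>CC(C)[C@@H:9]1[S:5][O:4][C@:2](C)(S(C)(=O)=O)[CH2:8]1`

`CC(C)/[CH:9]=[S+:5]/[O-:4].C[C:2](C=O)=[CH2:8]>>CC(C)[C@H:9]1[S:5][O:4][C@@:2](C)(C=O)[CH2:8]1`

The two reactions shown share their class: either one, taken from left to right as drawn, is a 1,3-dipolar cycloaddition of a sulfine (a thiocarbonyl oxide) to an alkene.

The single change between the two reactions lies on C2: the methylsulfonyl member carries a methylsulfonyl group on that atom, the formyl member a formyl group. On the left-hand side of each reaction stand two separate molecules. One is the sulfine, in which C9 bears an isopropyl group and a hydrogen and is double-bonded to S5, and S5 is bonded to O4, with a formal positive charge on S5 and a formal negative charge on O4. The other is an alkene, with a methylene end C8 double-bonded to C2, and C2 bears a methyl group besides the varied group. On the right-hand side of each reaction stands one molecule with a ring of five atoms: C9, S5, O4, C2 and C8. The bonds C9-C8 and O4-C2 are new. C9-S5 drops to a single bond, and C8-C2 drops to a single bond. The formal charges on S5 and O4 are gone. The varied group sits on C2 on both sides: on the left-hand side on a carbon of the double bond, on the right-hand side on the ring carbon bonded to O4 and C8, and so directly on an atom whose bonds change.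

Lower means more negative or less positive, and a lower member is named only where the two differ by more than 1.0 kcal/mol; only the medium changes; the reaction energies stay electronic and at B3LYP-D3(BJ)/def2-SVP; the four numbers rest on the structures optimised in the gas phase; both reaction energies are defined alike: the difference between the separate, relaxed molecules of the two sides, with the left-hand side subtracted. The methylsulfonyl member has a reaction energy of -50.4 kcal/mol in the gas phase, the formyl member one of -42.4 kcal/mol: a difference of 8.0 kcal/mol, and the methylsulfonyl member lies lower. Taken in a conductor-like polarizable continuum model of toluene, the reaction energy is -47.3 kcal/mol in the methylsulfonyl member's case and -40.1 kcal/mol in the formyl member's, so that the methylsulfonyl member lies 7.2 kcal/mol lower. The difference, the formyl member's reaction energy less the methylsulfonyl member's, is what a formal exchange would cost or give: the formyl member's reaction forwards together with the methylsulfonyl member's backwards. Between the gas phase and the conductor-like model of toluene the shifts in reaction energy are +3.1 kcal/mol for the methylsulfonyl member, +2.3 kcal/mol for the formyl member; the difference was +8.0 kcal/mol and becomes +7.2 kcal/mol: a change of 0.8 kcal/mol. For this class the count runs over 480 pairs, which draw on 376 reactions: the median sizes are 1.8 kcal/mol for the shift of a reaction energy and 0.3 kcal/mol for the change of a difference; in eight pairs out of ten the change stays at 0.5 kcal/mol or less; for the 374 pairs that can be ranked in the gas phase, the ranking in the conductor-like model of toluene is the same in 364, reversed in none and too close to call in 10; this pair was itself counted. Given a further pair from this class, estimate the difference in the conductor-like model of toluene by the one in the gas phase; eight times out of ten the two lie within 0.5 kcal/mol; of the 374 ranked pairs the ranking survives in 364; one reaction energy alone shifts by 1.8 kcal/mol in the median, at least double the 0.3 kcal/mol of a difference; the 0.5 kcal/mol reflects how the differences scatter, not how accurate the continuum model is. In this pair the difference changes by 0.8 kcal/mol, outside the rule's 0.5 kcal/mol; the methylsulfonyl member stays the lower member, in the gas phase and in the conductor-like model of toluene.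

How often such an estimate holds was counted on some computed cases of the class; for further cases it may hold less often.

Oxidised sulfur needs a larger basis than def2-SVP. B3LYP-D3(BJ)/def2-SVP puts the gas-phase reaction energies too low: on the same geometries ωB97M-V/def2-TZVP gives -37.9 kcal/mol for the methylsulfonyl member and -34.5 kcal/mol for the formyl member.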